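`C[C:5]1=[CH:2][C@@H:3](C)[S:4](=O)(=O)[CH2:7]1`

The two rings differ in one group, the one on C5: a methyl group in `C[C:5]1=[CH:2][C@@H:3](C)[S:4](=O)(=O)[CH2:7]1`, a fluorine atom in `C[C@@H]1C=C(F)CS1(=O)=O`. Each molecule is a five-membered ring of four carbons and one sulfur, and the sulfur carries two oxygens.

Where does that group stand relative to the reacting atoms? In the same step C3-S4 breaks, C7-S4 breaks and sulfur dioxide leaves. C3-C2 rises to a double bond, C5-C7 rises to a double bond, and C2-C5 drops to a single bond. C5 gains no neighbour and loses none, yet two of its bonds change order. It is bonded to C7, one end of a breaking bond, and C2 stands between it and C3, one end of the other breaking bond.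

What does the exchange of methyl for fluoro do to the barrier? What follows is electronic energy at ωB97M-V/def2-TZVP on geometries from B3LYP-D3(BJ)/def2-SVP in the gas phase wherever nothing else is named, with each barrier counted from the reactant at its lowest located minimum. In the calculation, from the fluoro member to the methyl member the barrier in electronic energy above the reactant at its lowest located minimum at ωB97M-V/def2-TZVP//B3LYP-D3(BJ)/def2-SVP in the gas phase goes up by 1.9 kcal/mol, from 31.2 kcal/mol to 33.1 kcal/mol.

What does each transition state look like? Charges are IAO charges and bond orders are Wiberg bond orders in the IAO basis, at B3LYP-D3(BJ)/def2-SVP. The atom beside the group comes up for inspection, and that atom is C7. What charge does it carry? The charge on C7 at the transition state of the methyl member, -0.37 e, is more positive than that at the transition state of the fluoro member, -0.40 e.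

How far have the breaking bonds come, C7-S4 and then C3-S4? The two members are about the same in the share of its change in bond order that C3-S4 has made, the share of its change in bond order that C7-S4 has made, the charge on C3 and the charge on S4, all at the transition state. Within the methyl member, C3-S4 is further along than C7-S4 at the transition state of the methyl member.

Where on the path does the saddle point lie? The transition state is central in both members.

Where does the step end? The products are sulfur dioxide and a diene, `C=C(C)/C=C/C` from the methyl member and `C=C(F)/C=C/C` from the fluoro member. The reaction energy in electronic energy between the separate, relaxed molecules of the two sides at ωB97M-V/def2-TZVP//B3LYP-D3(BJ)/def2-SVP in the gas phase for the methyl member, 17.9 kcal/mol, is higher than that for the fluoro member, 13.1 kcal/mol.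

And the barriers at the level that supplied the geometries? The barrier in electronic energy above the reactant at its lowest located minimum at B3LYP-D3(BJ)/def2-SVP in the gas phase for the methyl member, 19.8 kcal/mol, is higher than that for the fluoro member, 18.2 kcal/mol.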